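Notes on one pair of starting structures, `Br[C:2]([CH:9]=[CH2:8])=[CH2:1]` and `COc1ccccc1[CH:3]=[O:4]`, and the four ways the calculation joins them. In the bromine-bearing molecule, C1 and C8 are the two methylene ends of a four-carbon chain, C2 carries the bromine, and C9 is the inner carbon next to C8. In the aldehyde, C3 is the carbonyl carbon and O4 its oxygen. Each end of the chain can bond to one atom of the carbonyl unit, and a ring of six atoms closes, with O4 and C3 side by side in it.

That gives the first fork, which end meets which atom. The meta connection is drawn as `Br[C:2]([CH:9]=[CH2:8])=[CH2:1].COc1ccccc1[CH:3]=[O:4]>>COc1ccccc1[C@@H:3]1[CH2:1][C:2](Br)=[CH:9][CH2:8][O:4]1`: C1-C3 and C8-O4 form. The para connection is drawn as `Br[C:2]([CH:9]=[CH2:8])=[CH2:1].COc1ccccc1[CH:3]=[O:4]>>COc1ccccc1[C@H:3]1[CH2:8][CH:9]=[C:2](Br)[CH2:1][O:4]1`: C8-C3 and C1-O4 form. On either connection, C2-C9 rises to a double bond, C1-C2 and C8-C9 drop to single bonds, and C3-O4 drops to a single bond. The second fork is one of name: each connection has an endo path and an exo path, with the same bonds forming. In each of the four, the reacting atoms form a ring of six atoms at the transition state.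

Open questions for later me. How far have the new bonds come at each saddle point? Does one of the two new bonds run ahead of its partner? Which connection has the lower barrier, and what does the endo or exo name do to it?

Geometry comes first, starting with endo meta. Its saddle point shows lengths of 2.09 Å for C1-C3 and 1.94 Å for C8-O4 at the transition state of the endo meta path. The second measure is bond order: bond orders are Wiberg bond orders in the IAO basis, at B3LYP-D3(BJ)/def2-SVP. On that measure, the two forming bonds have made 45% of their change in bond order on average at the transition state of the endo meta path.

Next is endo para, with its other pair of new bonds. This saddle point shows lengths of 2.10 Å for C8-C3 and 1.93 Å for C1-O4 at the transition state of the endo para path. Here the two forming bonds have made 44% of their change in bond order on average.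

Back to the meta connection under the exo name, which shows lengths of 2.14 Å for C1-C3 and 1.93 Å for C8-O4 at the transition state of the exo meta path. For this one, the two forming bonds have made 43% of their change in bond order on average.

Exo para remains, and it shows lengths of 2.16 Å for C8-C3 and 1.91 Å for C1-O4 at the transition state of the exo para path. Its bond orders give this: the two forming bonds have made 44% of their change in bond order on average.

Now the energies. Unless something else is named, barriers are counted from the separated molecules and given in electronic energy, in the gas phase, at ωB97M-V/def2-TZVP//B3LYP-D3(BJ)/def2-SVP. Across the four paths, in rising order of the barrier in electronic energy above the separated molecules at ωB97M-V/def2-TZVP//B3LYP-D3(BJ)/def2-SVP in the gas phase: the endo meta path, 22.2 kcal/mol; the endo para path, 25.2 kcal/mol, and the exo meta path, 25.2 kcal/mol, about the same; the exo para path, 27.3 kcal/mol.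

Taking the connection question under the endo name, the barrier in electronic energy above the separated molecules at ωB97M-V/def2-TZVP//B3LYP-D3(BJ)/def2-SVP in the gas phase of the endo para path lies 3.0 kcal/mol above that of the endo meta path. On that fork, the endo meta path is favoured over the endo para path, of the paths computed.

For the name question on the meta connection, the barrier in electronic energy above the separated molecules at ωB97M-V/def2-TZVP//B3LYP-D3(BJ)/def2-SVP in the gas phase of the endo meta path lies 3.0 kcal/mol below that of the exo meta path. The pair that differs at both forks comes next: the barrier in electronic energy above the separated molecules at ωB97M-V/def2-TZVP//B3LYP-D3(BJ)/def2-SVP in the gas phase of the exo para path lies 5.1 kcal/mol above that of the endo meta path. The series as a whole spans a range of 5.1 kcal/mol between the lowest and the highest value of the barrier in electronic energy above the separated molecules at ωB97M-V/def2-TZVP//B3LYP-D3(BJ)/def2-SVP in the gas phase in the series.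

What do the four saddle points look like side by side? Take the balance between the two new bonds. On the meta connection, at the transition state of the endo meta path, C1-C3 and C8-O4 are about equally far along, and C1-C3 and C8-O4 are about equally far along at the transition state of the exo meta path. On the para connection, C1-O4 and C8-C3 are about equally far along at the transition state of the endo para path, and C1-O4 and C8-C3 are about equally far along at the transition state of the exo para path.

The same balance can be written as one number per path. The meta pair shows a synchronicity of 0.98 at the transition state of the endo meta path and a synchronicity of 1.00 at the transition state of the exo meta path. The para pair shows a synchronicity of 1.00 at the transition state of the endo para path and a synchronicity of 0.95 at the transition state of the exo para path.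

Where along the path does each saddle point stand? The transition state is central in all four paths.

And the products, once the rings have closed? In rising order of the reaction energy in electronic energy between the separate, relaxed molecules of the two sides at ωB97M-V/def2-TZVP//B3LYP-D3(BJ)/def2-SVP in the gas phase: the exo meta path, -26.8 kcal/mol, and the endo meta path, -26.7 kcal/mol, and the endo para path, -26.3 kcal/mol, and the exo para path, -26.3 kcal/mol, about the same.

One last set of barriers goes in here for my own comparison. The endo meta path has a 17.1 kcal/mol barrier in electronic energy above the separated molecules at B3LYP-D3(BJ)/def2-SVP in the gas phase on the endo meta path. The endo para path has a 19.9 kcal/mol barrier in electronic energy above the separated molecules at B3LYP-D3(BJ)/def2-SVP in the gas phase on the endo para path. The exo meta path has a 19.9 kcal/mol barrier in electronic energy above the separated molecules at B3LYP-D3(BJ)/def2-SVP in the gas phase on the exo meta path. The exo para path has a 22.0 kcal/mol barrier in electronic energy above the separated molecules at B3LYP-D3(BJ)/def2-SVP in the gas phase on the exo para path.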